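The bonds at stake in `C[C@]1(C(F)(F)F)C[C@@H:9]2[N:4]=[N:5][C@H:2]1[CH:1]=[N:8]2>>C[C@]1(C(F)(F)F)C[CH:9]=[N:8][CH:1]=[CH:2]1.[N:5]#[N:4]` are of two kinds: two have to break, and four keep their atoms joined and change in order. No pair of atoms that stands apart in the reactant ends up joined, so nothing has to be made here in the sense of a new connection; what is made is multiple bonding. C2-N5 breaks, and N4-C9 breaks.

C2 and C9 are the bridgeheads of the reactant, a bicycle whose two bridgeheads are linked by three bridges of two atoms each. One bridge is N4 and N5, joined by a nitrogen-nitrogen double bond. Another is C1 and N8, joined by a carbon-nitrogen double bond. The third is a methylene group bonded to C9 and a quaternary carbon bonded to C2, and that quaternary carbon bears a methyl group and a trifluoromethyl group. Each ring of the bicycle has six members. The bridgeheads C2 and C9 each bear one hydrogen atom, and C1 bears one as well.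

Each of the two bonds that break joins a bridgehead to a nitrogen atom of the same bridge, so both ends of that bridge are released. N5-N4 rises to a triple bond. The two nitrogen atoms leave as dinitrogen, `N#N`. In what remains, C2-C1 rises to a double bond, N8-C1 drops to a single bond, and C9-N8 rises to a double bond. Where the reactant has one carbon-nitrogen double bond between C1 and N8, the product has a carbon-nitrogen double bond between C9 and N8 and a carbon-carbon double bond between C2 and C1. The organic product is `C[C@@]1(C(F)(F)F)[CH:2]=[CH:1][N:8]=[CH:9]C1`, whose ring has six members. Its ring runs through C2, C1, N8, C9, the methylene group and the quaternary carbon. The question left is how high the barrier of this step stands.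

Energies are electronic, at B3LYP-D3(BJ)/def2-SVP; the barrier is counted from the minimum at the reactant end of the path; each number in a solvent rests on single points at the gas-phase geometries and is set against the gas phase; 0.5 kcal/mol or less counts as about the same. The calculation finds a barrier of 7.7 kcal/mol in the gas phase. In acetonitrile the conductor-like model raises the barrier by 1.5 kcal/mol and SMD raises it by 2.1 kcal/mol. In toluene the conductor-like model raises the barrier by 0.9 kcal/mol and SMD raises it by 1.0 kcal/mol. Of the two solvents in the conductor-like model, acetonitrile gives the higher barrier, by 0.6 kcal/mol. By charge is meant the IAO charge. The labelled atoms are C1, C2, C9, N4, N5 and N8 as drawn: C2-N5 and N4-C9 break, and C2-C1, N5-N4, C9-N8 and N8-C1 change in order. At the transition state the labelled atoms bear about as much charge, signs aside, as at the reactant end of the path. Of every 100 steps computed alike whose labelled atoms bear about as much charge, signs aside, at the transition state, acetonitrile in the conductor-like model lowers the barrier in 48, leaves it about the same in 35 and raises it in 17: this step is one of the 17 with the higher barrier; in SMD acetonitrile raises this step's barrier.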